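On seeing the two molecules, the forecaster pictured a ring in which a hydride-like hydrogen and a proton would meet to leave as dihydrogen. The starting materials are `[H]/N=C\C` and `O=CO`, and the products are `[H]/N=C(\C)OC=O` and `[H][H]`. Written with labels, the step is `[H]/N=[CH:5]\C.[OH:4][CH:6]=[O:7]>>[H]/N=[C:5](\C)[O:7][CH:6]=[O:4].[H][H]`. As drawn, C5-H5 breaks and H4-O4 breaks, H4-H5 forms and C5-O7 forms.

The forecaster reasoned that the hydrogen on the imine carbon would be a reluctant hydride. It reasoned that this carbon-hydrogen bond should be strong and not strongly polarised. The forecaster thought that the acid proton would be acidic and that the carbonyl oxygen should be a decent nucleophile toward the imine carbon. The forecaster argued that the cost would lie in stretching the carbon-hydrogen bond well before the new bond between the two hydrogens could pay anything back. It reasoned that the overall change should be roughly thermoneutral, so the barrier would be set by the reorganisation of the bonds. On the geometry, the forecaster expected C5-H5 to be considerably stretched, since hydride departure would demand the largest distortion. The forecaster judged that H4-O4 should be stretched less, being a proton handed to an already partly formed hydride. With balanced energetics and every bond partly made or broken, the forecaster expected a central transition state.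

Now the computed structure. For the naming, partner A is `[H]/N=[CH:5]\C`, which bears C5 and H5, and partner B is `[O:7]=[CH:6][OH:4]`, which bears H4, O4, C6 and O7. At the transition state the reacting atoms form a ring of six atoms. The optimised saddle point has C5-H5 at 1.48 Å at the transition state, set against C5-H5 at 1.10 Å at the reactant end of the path. For this bond, the blind forecast of 1.50 Å for C5-H5 at the transition state came out 0.02 Å too long, which counts as a hit. The acid's own bond to hydrogen stands with H4-O4 at 1.30 Å, against H4-O4 at 1.01 Å at the reactant end of the path. The blind forecast of 1.20 Å for H4-O4 at the transition state came out 0.10 Å too short, which counts as a hit. The two new contacts in the ring are H4-H5 at 0.96 Å and C5-O7 at 1.75 Å.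

What moves at the top of the barrier? The calculation finds a single imaginary frequency of 1329i cm-1, and in it H4-O4 makes up 38% of the stretching of the four forming and breaking bonds in the imaginary mode, while C5-O7 makes up 2% of the stretching of the four forming and breaking bonds in the imaginary mode.

A word on definitions: charges are IAO charges and bond orders are Wiberg bond orders in the IAO basis, at B3LYP-D3(BJ)/def2-SVP. Along the route the path runs in one stage, and along the path C5-H5 and H4-O4 change together. Counting progress, on average the four forming and breaking bonds stand at 51% of their change in bond order at the transition state, with a synchronicity of 0.93 at the transition state. On where the saddle point lies, the blind forecast that the transition state would be central holds: this is a central transition state.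

The hydrogen leaving carbon carries 0.13 e on H5 at the reactant end of the path and -0.09 e on H5 at the transition state.

Last comes the energy, and the convention is this: the level is ωB97M-V/def2-TZVP//B3LYP-D3(BJ)/def2-SVP in the gas phase and the energies are given in electronic energy, unless something else is named; a barrier is counted from the separated molecules. Bending the molecules into shape takes 55.6 kcal/mol of electronic energy to distort partner A into its transition-state shape at B3LYP-D3(BJ)/def2-SVP in the gas phase. The acid needs 36.5 kcal/mol of electronic energy to distort partner B into its transition-state shape at B3LYP-D3(BJ)/def2-SVP in the gas phase. Set against these is an electronic interaction energy of -27.4 kcal/mol between the two distorted partners at the transition state at B3LYP-D3(BJ)/def2-SVP in the gas phase. Across the whole step the calculation has a reaction energy in electronic energy between the separate, relaxed molecules of the two sides at ωB97M-V/def2-TZVP//B3LYP-D3(BJ)/def2-SVP in the gas phase that comes to 14.1 kcal/mol. At this level, and between the separate molecules, the step is more uphill than the roughly thermoneutral change that the forecaster expected. On the geometry level alone there is a barrier in electronic energy above the separated molecules at B3LYP-D3(BJ)/def2-SVP in the gas phase that comes to 64.8 kcal/mol. The refined energy gives a barrier in electronic energy above the separated molecules at ωB97M-V/def2-TZVP//B3LYP-D3(BJ)/def2-SVP in the gas phase that comes to 73.8 kcal/mol. As to the height, the blind forecast of 60.0 kcal/mol for the barrier in electronic energy above the separated molecules at ωB97M-V/def2-TZVP//B3LYP-D3(BJ)/def2-SVP in the gas phase came out 13.8 kcal/mol too low.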